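In `CC(C)=[C:5]=[O:3].O=[C:4]=[C:9](Cl)Cl>>CC(C)=[C:5]1[O:3][C:4](=O)[C:9]1(Cl)Cl`, which bonds have to change, and how high is the barrier?

Start with the bonds, and take them by their labels. Two bonds have to be made: C9-C5 and C4-O3. Nothing in the drawing breaks outright. C9-C4 drops to a single bond, and C5-O3 drops to a single bond.

Now read the two molecules one at a time. In dimethylketene, C5 is the central carbon of a pair of adjacent double bonds. It is doubly bonded to O3 on one side and to the carbon with the two methyl groups on the other. In dichloroketene, C4 holds that central place: it is doubly bonded to its own oxygen and to C9, and C9 carries the two chlorines. Each molecule offers one of its two double bonds to the reaction. Dimethylketene offers C5-O3, its carbon-oxygen double bond. Dichloroketene offers C9-C4, its carbon-carbon double bond. The other two double bonds stand unchanged as drawn: the link from C5 to the dimethyl carbon, and the link from C4 to the oxygen that carries no label.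

Pair the four atoms and a ring closes. C9 joins C5 and O3 joins C4, so the product as drawn holds a four-membered ring running C5, O3, C4, C9 and back to C5. Take the ring atoms in turn. O3 has two single bonds, to C5 and to C4. C4 bears O3, C9 and its carbonyl oxygen, an ester group inside the ring. C9 has four single bonds: to C4, to C5 and to its two chlorines. C5 bears O3 and C9 in the ring, and a double bond out of the ring to the dimethyl carbon.

What remains is the height of the saddle point between these structures.

Each number in a solvent rests on single points at the gas-phase geometries, in electronic energy at B3LYP-D3(BJ)/def2-SVP, and is set against the gas phase; the barrier is counted from the complex of the two partners; up to 0.5 kcal/mol counts as about the same.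

For this step the calculation finds a barrier of 29.6 kcal/mol in the gas phase.

In acetonitrile the conductor-like model raises the barrier by 0.1 kcal/mol and SMD lowers it by 0.4 kcal/mol: both count as about the same as in the gas phase.

In toluene the conductor-like model leaves the barrier unchanged to the tenth of a kcal/mol and SMD lowers it by 0.5 kcal/mol: both count as about the same as in the gas phase.

In the conductor-like model the barrier comes out about the same in acetonitrile and in toluene: 0.1 kcal/mol apart.

By charge is meant the IAO charge.

The labelled atoms are, as drawn, C5 and O3 of dimethylketene and C4 and C9 of dichloroketene: C9-C5 and C4-O3 form, and C9-C4 and C5-O3 each drop to a single bond.

The labelled atoms bear about as much charge, whatever its sign, at the transition state as at the reactant end of the path.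

Of every 100 steps computed alike whose labelled atoms bear about as much charge, signs aside, at the transition state, acetonitrile in the conductor-like model lowers the barrier in 51, leaves it about the same in 33 and raises it in 16: this step is one of the 33 with about the same barrier; in SMD acetonitrile leaves this step's barrier about the same.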